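Which bonds have to be made and broken in `[CH2:3]=[S+:5][O-:8].CO[CH:4]=[CH2:6]>>CO[C@H:4]1[CH2:3][S:5][O:8][CH2:6]1`, and what does the calculation give for the barrier of this step?

Two bonds have to be made, C3-C4 and O8-C6, and two drawn double bonds give way: C3-S5 drops to a single bond, and C4-C6 drops to a single bond. Every atom that is joined on the left stays joined on the right, so nothing has to be broken outright. As drawn, from left to right, this step is a 1,3-dipolar cycloaddition of a sulfine (a thiocarbonyl oxide) to an alkene.

Take the two molecules in turn. The sulfine `[CH2:3]=[S+:5][O-:8]` is a chain of three heavy atoms. C3 is a methylene end with two hydrogens, double-bonded to S5. S5 carries the formal positive charge and is single-bonded to O8, which carries the formal negative charge. The partner `CO[CH:4]=[CH2:6]` is methyl vinyl ether. C4 bears one hydrogen and the methoxy group, and it is double-bonded to C6, a methylene end with two hydrogens. The methoxy oxygen is joined to C4 on one side and to its methyl group on the other, and it takes part in neither new bond.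

The two ends of the sulfine meet the two ends of the alkene. C3, the carbon end, joins C4, the carbon with the methoxy group. O8, the oxygen end, joins C6, the carbon with two hydrogens. At the saddle point the reacting atoms form a ring of five atoms, and the transition state has the exo shape.

The product `CO[C@@H:4]1[CH2:6][O:8][S:5][CH2:3]1` is neutral and holds a new five-membered ring of three carbons, one sulfur and one oxygen, with sulfur and oxygen as ring neighbours. C4 now bears the methoxy group and one hydrogen between its two ring bonds, and it is drawn as a stereocentre of one configuration.

Barriers from the separated molecules, in electronic energy, in the gas phase, on geometries optimised at B3LYP-D3(BJ)/def2-SVP. This step's barrier reads 26.6 kcal/mol at M06-2X/def2-TZVP and 27.7 kcal/mol at ωB97M-V/def2-TZVP, a move by +1.1 kcal/mol. The class's own record, 423 steps computed alike: a median move of +0.3 kcal/mol, eight of ten from -0.3 kcal/mol to +0.8 kcal/mol: this step lies over the upper end of that span. The class's median move, +0.3 kcal/mol, is small: what counts on a next step of this class computed alike is the allowance: the barrier at M06-2X/def2-TZVP with the median added came within 0.6 kcal/mol of the barrier at ωB97M-V/def2-TZVP in eight of ten or more of these steps. This step's own sum, 26.9 kcal/mol, misses its barrier at ωB97M-V/def2-TZVP by 0.8 kcal/mol: more than the allowance.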